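Start with what you can read straight off the drawing: `C[N+:5](=[CH2:4])[N-:1]C(=O)C(F)(F)F.C1CC1[CH:6]=[CH2:3]>>C[N:5]1[CH2:4][C@H:6](C2CC2)[CH2:3][N:1]1C(=O)C(F)(F)F`. On the left, N5 carries a methyl group and the formal positive charge. Its neighbour N1 carries the formal negative charge and a trifluoroacetyl group. C4 is a methylene end, double-bonded to N5. In the alkene, C6 bears a cyclopropyl group and C3 is a methylene end with no substituent.

The step drawn here, read from left to right, is a 1,3-dipolar cycloaddition of an azomethine imine to an alkene.

What has to change? Two bonds form, C4-C6 and N1-C3. C4-N5 drops to a single bond, and so does C6-C3. Follow the atoms round and you see that N5, C4, C6, C3 and N1 close a five-membered ring in the product, `CN1C[C@H](C2CC2)CN1C(=O)C(F)(F)F`.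

The saddle point we look at today has the exo shape. It and the minima on both sides were optimised at B3LYP-D3(BJ)/def2-SVP, in gas phase. Every other level you meet here is a single point on that set of structures.

So two questions are open. How high is the barrier? And how far does that number differ from level to level?

Unless something else is named, barriers are counted from the separated molecules and given in electronic energy, in the gas phase, at B3LYP-D3(BJ)/def2-SVP.

On its own structures, the step comes out with a 6.5 kcal/mol barrier above the separated molecules, in electronic energy at B3LYP-D3(BJ)/def2-SVP in the gas phase. For the whole step, the calculation arrives at a -43.4 kcal/mol reaction energy between the separate, relaxed molecules of the two sides, in electronic energy at B3LYP-D3(BJ)/def2-SVP in the gas phase.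

What happens with the same basis set and the dispersion term taken away? Here the step has a 15.3 kcal/mol barrier above the separated molecules, in electronic energy at B3LYP/def2-SVP//B3LYP-D3(BJ)/def2-SVP in the gas phase. Its two sides are separated by a -34.6 kcal/mol reaction energy between the separate, relaxed molecules of the two sides, in electronic energy at B3LYP/def2-SVP//B3LYP-D3(BJ)/def2-SVP in the gas phase. At B3LYP-D3(BJ)/def2-SVP, in electronic energy, the D3(BJ) dispersion term lowers the barrier, counted from the separated molecules, by 8.8 kcal/mol.

Now take another functional and another basis set together. On the same geometries, the step has an 11.3 kcal/mol barrier above the separated molecules, in electronic energy at ωB97X-D/6-311+G(d,p)//B3LYP-D3(BJ)/def2-SVP in the gas phase. For the two sides, you get a -46.1 kcal/mol reaction energy between the separate, relaxed molecules of the two sides, in electronic energy at ωB97X-D/6-311+G(d,p)//B3LYP-D3(BJ)/def2-SVP in the gas phase. Set this beside the level of the structures: with B3LYP-D3(BJ)/def2-SVP as the reference, ωB97X-D/6-311+G(d,p)//B3LYP-D3(BJ)/def2-SVP gives a barrier, counted from the separated molecules, that is 4.8 kcal/mol higher, in electronic energy in the gas phase.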